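`C=[C:8]([O:7]N)/[C:1](C)=[C:4](/C)N`

The question is what a methyl group in place of the hydrogen on C1 does to the migration of O7 from C8 to C4, both to the barrier and to the transition state. As drawn, the methyl member is `C=[C:8]([O:7]N)/[C:1](C)=[C:4](/C)N` and the hydrogen member is `C=[C:8](/[CH:1]=[C:4](/C)N)[O:7]N`. In both, C8 carries a terminal methylene group and the oxygen O7, and O7 carries an amino nitrogen. C4 carries a methyl group and an amino group. C1 stands between them, joined to C8 by a single bond and to C4 by a double bond. In both members C4-O7 forms, C8-O7 breaks, C1-C4 drops to a single bond and C8-C1 rises to a double bond, which gives `C=[C:8]=[C:1](C)[C:4](C)(N)[O:7]N` and `C=[C:8]=[CH:1][C:4](C)(N)[O:7]N`. The reacting atoms form a ring of four atoms at the transition state. The one change sits on C1, next to both atoms that exchange O7.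

The forecaster reasoned that a methyl group on the central carbon of the three-carbon array would bring a slight electronic gain. The forecaster argued that the methyl groups on C1 and C4 would press on each other in the reactant, and that this contact should ease as C4 pyramidalizes on the way to the transition state. The forecaster concluded that the methyl member would have the lower barrier. It also guessed the size of the gap between the two members.

Unless something else is named, an energy here is an electronic energy at ωB97M-V/def2-TZVP on geometries from B3LYP-D3(BJ)/def2-SVP in the gas phase, and a barrier is counted from the minimum at the reactant end of the path. The blind forecast that the methyl member would have the lower barrier holds: the barrier in electronic energy above the minimum at the reactant end of the path at ωB97M-V/def2-TZVP//B3LYP-D3(BJ)/def2-SVP in the gas phase for the hydrogen member, 57.7 kcal/mol, is higher than that for the methyl member, 56.6 kcal/mol. Concerning the size of the gap, the blind forecast of 2.0 kcal/mol for the gap by which the methyl member would lie below the other, both barriers taken in electronic energy above the minimum at the reactant end of the path at ωB97M-V/def2-TZVP//B3LYP-D3(BJ)/def2-SVP in the gas phase, came out 0.9 kcal/mol too large, which counts as a hit. Set side by side, the barrier in electronic energy above the minimum at the reactant end of the path at ωB97M-V/def2-TZVP//B3LYP-D3(BJ)/def2-SVP in the gas phase of the methyl member lies 1.1 kcal/mol below that of the hydrogen member.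

Now each transition state. The transition state is central in both members. By bond order is meant the Wiberg bond order in the IAO basis, by charge the IAO charge, at B3LYP-D3(BJ)/def2-SVP. The forming bond sits at C4, one neighbour of C1: C4-O7 at the transition state of the hydrogen member, 2.01 Å, is longer than that bond at the transition state of the methyl member, 1.96 Å. The breaking bond sits at C8, the other neighbour of C1: C8-O7 at the transition state of the methyl member, 1.76 Å, is shorter than that bond at the transition state of the hydrogen member, 1.83 Å. On O7, the atom in transit, the charge on O7 at the transition state of the methyl member, -0.34 e, is more positive than that at the transition state of the hydrogen member, -0.38 e. At the two carbons that exchange O7, the two members are about the same in the charge on C4 and the charge on C8, all at the transition state. For the place where each step ends, the reaction energy in electronic energy between the minima at the two ends of the path at ωB97M-V/def2-TZVP//B3LYP-D3(BJ)/def2-SVP in the gas phase for the hydrogen member, 11.4 kcal/mol, is higher than that for the methyl member, 10.1 kcal/mol.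

Which length at the transition state goes with the barrier in this pair?

In this pair the lower barrier in electronic energy above the minimum at the reactant end of the path at ωB97M-V/def2-TZVP//B3LYP-D3(BJ)/def2-SVP in the gas phase goes with the shorter C8-O7 distance at the transition state.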